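`Br[C:1]#[N+:6][O-:7].c1coc([CH:4]=[O:9])n1`

The bonds C1-O9 and O7-C4 have to be made, and none has to be broken outright, in the reaction `Br[C:1]#[N+:6][O-:7].c1coc([CH:4]=[O:9])n1>>Br[C:1]1=[N:6][O:7][C@H:4](c2ncco2)[O:9]1`. The step drawn here, read from left to right, is a 1,3-dipolar cycloaddition of a nitrile oxide to a carbonyl group. The nitrile oxide `Br[C:1]#[N+:6][O-:7]` has a reacting chain that runs from C1 through N6 to O7. C1 carries a bromine atom and a triple bond to N6. N6 carries the formal positive charge, and O7, singly bonded to N6, carries the formal negative charge. The carbonyl partner `c1coc([CH:4]=[O:9])n1` is an aldehyde: C4 carries one hydrogen, a double bond to O9 and a bond to an oxazole ring. That ring has five atoms, namely one oxygen, one nitrogen and three carbons, and C4 is attached to the ring carbon that lies between the oxygen and the nitrogen. The ring atoms carry no labels, and the ring is drawn unchanged on both sides of the reaction. Each partner takes part through both ends of its reacting unit: C1 and O7 of the nitrile oxide, C4 and O9 of the aldehyde. C1 is joined to O9, and O7 is joined to C4. The triple bond C1-N6 drops to a double bond, and O9-C4 drops to a single bond. At the saddle point the reacting atoms form a ring of five atoms. New in the product `Br[C:1]1=[N:6][O:7][C@H:4](c2ncco2)[O:9]1` is a five-membered ring of C1, N6, O7, C4 and O9, drawn without formal charges. C1 now bears bromine, O9 and the double bond to N6, while C4 bears hydrogen, the oxazole ring, O7 and O9, and is drawn as a stereocentre of one configuration. The geometries come from B3LYP-D3(BJ)/def2-SVP; the barriers, electronic energies in the gas phase, count from the separated molecules. Between B3LYP-D3(BJ)/def2-SVP and B3LYP-D3(BJ)/def2-TZVP this step's barrier moves by +1.9 kcal/mol: from 8.7 kcal/mol to 10.6 kcal/mol. Among the 47 steps of its class computed alike the median move is +2.7 kcal/mol; between +1.5 kcal/mol and +3.6 kcal/mol lie eight of ten: this step lies inside that span. For a next step of this class computed alike: add the class's median to the barrier at B3LYP-D3(BJ)/def2-SVP and allow for 1.2 kcal/mol: in eight of ten or more of these steps the sum lay that near the barrier at B3LYP-D3(BJ)/def2-TZVP. For this step the sum is 11.4 kcal/mol and the barrier at B3LYP-D3(BJ)/def2-TZVP 10.6 kcal/mol: 0.8 kcal/mol apart, within the allowance; without the median added the miss is 1.9 kcal/mol; this step is one of the 47 steps counted.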